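Let us put the reactant on the board and look at what the two channels share. Both begin with `C[CH2:5][C:4](=O)[NH:8][CH:3]=O`: an ethyl group whose methylene carbon C5 is bonded to the carbonyl carbon C4, then N8, then the formyl carbon C3. In both channels C5-C4 breaks and N8-C3 breaks, and in both the fragment that holds C4 and N8 is found among the products as `[NH:8]=[C:4]=O`. The drawn structures show N8-C4 as a single bond in the reactant and a double bond in that product.

Now the fork. It lies in what C5 is bonded to in the products. In channel 2, written out as `C[CH2:5][C:4](=O)[NH:8][CH:3]=O>>C[CH2:5][CH:3]=O.O=[C:4]=[NH:8]`, the new bond is C5-C3, and the ethyl group and the formyl group appear as one molecule, `C[CH2:5][CH:3]=O`. The reacting atoms C5, C4, N8 and C3 form a ring of four at the transition state. In channel 1, written out as `C[CH2:5][C:4](=O)[NH:8][CH:3]=[O:1]>>[O+:1]#[C-:3].C[CH3:5].O=[C:4]=[NH:8]`, C5-H3 forms, C3-H3 breaks and C3-O1 goes from a double bond to a triple bond. The formyl hydrogen is found on the ethyl group, giving `CC`, and what remains of the formyl group is `[C-:3]#[O+:1]`. Here five of the six named atoms form the ring, and O1 stands outside it. We have two product molecules on one side of the fork and three on the other.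

What do we want to know? How far has each changing bond come at each saddle point? Where does the charge sit? How high is each barrier, and which channel has the smaller one?

A word on the quantities we use: charges are IAO charges and bond orders are Wiberg bond orders in the IAO basis, at B3LYP-D3(BJ)/def2-SVP on the data set's geometries.

We take channel 2. On the two breaking bonds: C5-C4 stands at 74% of its change in bond order at the transition state of channel 2, and N8-C3 stands at 44% of its change in bond order. For the new carbon-carbon bond, C5-C3 stands at 52% of its change in bond order. Setting the two breaking bonds side by side, C5-C4 is further along than N8-C3 at the transition state of channel 2. Around the ring we find -0.38 e on C5 at the transition state of channel 2, 0.53 e on C4 and -0.36 e on N8. The formyl carbon carries 0.29 e on C3.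

We turn to channel 1 and ask the same things. For the shared breaking bonds: C5-C4 stands at 63% of its change in bond order at the transition state of channel 1, and N8-C3 stands at 48% of its change in bond order. For the hydrogen between its two carbons: C3-H3 stands at 51% of its change in bond order, and C5-H3 stands at 46% of its change in bond order. The charges in this ring are -0.43 e on C5, 0.47 e on C4 and -0.40 e on N8. The formyl end has 0.23 e on C3 and 0.18 e on H3. As for the place of each saddle point between its two sides, the transition state is central in both channels.

Now we need energies, and a convention for them: what follows is electronic energy at B3LYP-D3/TZVP in the gas phase wherever nothing else is named, with each barrier counted from the reactant as the data set optimised it on its own. The energies are the RGD1 data set's own, at B3LYP-D3/TZVP; the set assigned each saddle point to its reaction with a trained classifier and reports no path followed from any of them at a DFT level; bond orders and charges are ours, at B3LYP-D3(BJ)/def2-SVP on the data set's geometries.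

We look at the two product sides: the reaction energy in electronic energy at B3LYP-D3/TZVP in the gas phase (between the molecules of the two sides, each as the data set optimised it on its own) on channel 1, 24.3 kcal/mol, is higher than that on channel 2, 21.7 kcal/mol.

Then the barriers, which is what the fork was about: from channel 1 to channel 2 the barrier in electronic energy at B3LYP-D3/TZVP in the gas phase (above the reactant as the data set optimised it on its own) goes down by 6.9 kcal/mol, from 94.0 kcal/mol to 87.1 kcal/mol. The verdict of the calculation is that channel 2 has the lower barrier of the two channels told here.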